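In `C/[CH:7]=[CH:4]/[CH-:3][N+:2](C1OCCO1)=[CH2:5]>>C[C@H:7]1[CH2:5][N:2](C2OCCO2)[CH:3]=[CH:4]1`, a methyl group and a hydrogen sit on C7, two hydrogens sit on C5, and N2 carries a dioxolane ring, joined through the carbon that lies between the ring's two oxygens. The step drawn here, read from left to right, is a 1,5-electrocyclisation of a C-vinyl azomethine ylide. In the reactant, `[CH2:5]=[N+:2]([CH-:3]/[CH:4]=[CH:7]/C)C1OCCO1`, the atoms C5, N2, C3, C4 and C7 form an open chain. N2 bears the formal positive charge and is doubly bonded to the methylene end C5. C3, its singly bonded neighbour, bears one hydrogen and the formal negative charge. C3 is singly bonded to C4, and C4 is doubly bonded to C7. The product, `C[C@@H:7]1[CH:4]=[CH:3][N:2](C2OCCO2)[CH2:5]1`, carries no formal charges. Its new ring has five members, four carbons and one nitrogen. C5-C7 forms and closes that ring, and no bond breaks in the drawing. N2-C5 drops to a single bond, C4-C7 drops to a single bond, and C3-C4 rises to a double bond. N2 now bears three single bonds, one of them to the dioxolane ring. C7 is a stereocentre in the product, drawn with one defined configuration. The energies are electronic, in the gas phase; one set of geometries, optimised at B3LYP-D3(BJ)/def2-SVP, serves both levels; each reaction energy is taken between the reactant and the product, each at its lowest located minimum. The reaction energy of this step is -44.9 kcal/mol at M06-2X/def2-TZVP, -49.6 kcal/mol at ωB97M-V/def2-TZVP: the reaction energy shifts by -4.7 kcal/mol. For this class (169 counted steps), the shift has a median of -3.5 kcal/mol, eight of ten from -4.4 kcal/mol to -2.1 kcal/mol; among those counted, this step lies under that span. With a further step of this class in hand, take 3.5 kcal/mol off the value at M06-2X/def2-TZVP, and the result estimates that step's reaction energy at ωB97M-V/def2-TZVP, give or take 1.4 kcal/mol, that span's farthest reach from its median; what the margin covers is the shift's spread among the counted steps, not the error of either level. Worked on this step, -44.9 kcal/mol less 3.5 kcal/mol makes -48.4 kcal/mol, where ωB97M-V/def2-TZVP gives -49.6 kcal/mol; the two values lie 1.2 kcal/mol apart, inside the margin; taken over unchanged, the value at M06-2X/def2-TZVP would lie 4.7 kcal/mol from the one at ωB97M-V/def2-TZVP; a step beyond the span's end nearer the median can still lie inside the margin, which is the span's longer side.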